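What changes between which atoms in this step, and what barrier does the calculation give for it? Read off the structures of `FC(F)(F)[C:9]#[N+:1][O-:5].CN(C)C(=O)[C:2]#[N:6]>>CN(C)C(=O)[c:2]1[o:5][n:1][c:9](C(F)(F)F)[n:6]1`, a trifluoromethyl group sits on C9 of the nitrile oxide, and a dimethylamide group, joined through its carbonyl carbon, sits on C2 of the cyano compound. The step drawn here, read from left to right, is a 1,3-dipolar cycloaddition of a nitrile oxide to a cyano group. C9 is drawn with a triple bond to N1, which bears a positive formal charge and is bonded to O5, which bears a negative one. C2 is drawn with a triple bond to N6, a terminal nitrogen with no other substituent. Two bonds form: C9-N6 and O5-C2. At the saddle point the reacting atoms form a ring of five atoms. The product is a five-membered ring running C2, O5, N1, C9, N6 and back to C2. C9-N1 and N6-C2, triple in the reactants, are drawn in the product as ring bonds, and neither N1 nor O5 bears a formal charge there. Every barrier is taken from the separated molecules; a solvent model enters by single points alone, on the geometries optimised in the gas phase; barriers are told in electronic energy, at B3LYP-D3(BJ)/def2-SVP. The barrier of this step is 8.6 kcal/mol in the gas phase, 10.2 kcal/mol in a conductor-like polarizable continuum model of toluene; the shift with the change of medium is +1.6 kcal/mol. Looking at all 66 counted steps of this class, the same change of medium shifts the barrier by +2.0 kcal/mol in the median, and by +1.4 kcal/mol to +2.7 kcal/mol in eight of ten; this step, itself counted, lies within that span. Where a further step of this class comes in, to get the barrier in the conductor-like model of toluene, add 2.0 kcal/mol to the one in the gas phase; the margin on that is 0.7 kcal/mol, the farthest that the span runs from its median; that margin is on the change of medium alone. This step's barrier by the rule is 8.6 kcal/mol plus 2.0 kcal/mol, which is 10.6 kcal/mol; computed in the conductor-like model of toluene, the barrier is 10.2 kcal/mol, so that 0.4 kcal/mol lies between the two, inside the margin; had nothing been added, 1.6 kcal/mol would lie between the two.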